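Which bonds change between the labelled atoms when this open chain closes to a ring, and what is the barrier of that step?

Phenyl rings sit on both carbon ends of the chain in the reaction as drawn, `c1ccc([C:3](=[O:5])[N-:8][N+:4]#[C:2]c2ccccc2)cc1>>c1ccc(-[c:3]2[o:5][c:2](-c3ccccc3)[n:4][n:8]2)cc1`, one on C3 and one on C2. The step drawn here, read from left to right, is a ring closure of an N-acyl nitrile imine to a 1,3,4-oxadiazole.

Between those ends run N8 and N4, so the reactant reads C3, N8, N4, C2 along its chain. C3 is a carbonyl carbon: it carries its phenyl ring, a double bond to O5 and a single bond to N8. N8 bears the formal negative charge and carries no hydrogen. Next to it stands N4 with the formal positive charge, joined to C2 by a triple bond. C2 has two neighbours, N4 and its phenyl ring. The molecule is neutral as drawn, and its phenyl rings are the only rings it has.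

Both ends of the new bond belong to this one molecule. One bond forms, C2-O5, joining the carbonyl oxygen to the carbon at the other end of the chain. No bond breaks. C3-O5 drops to a single bond. N8-C3 rises to a double bond. C2-N4 changes from the triple bond of the reactant to a double bond in a Kekulé drawing of the product. Each phenyl ring stays on its carbon.

The product has a new five-membered ring, and that ring holds one oxygen and two adjacent nitrogens. O5 now bears two ring carbons, C2 and C3. The product carries no formal charge.

In this class one molecule passes through the saddle point; level, geometries and harmonic frequencies: B3LYP-D3(BJ)/def2-SVP; an ideal gas, 298.15 K, 1 atm; barriers count from the reactant at its lowest located minimum. From electronic to Gibbs free energy a barrier adds three changes: zero-point energy, thermal enthalpy, and entropy times minus the temperature. A correction of +0.7 kcal/mol leads from 6.5 kcal/mol in electronic energy to 7.2 kcal/mol in free energy. By itself the entropy term is +1.7 kcal/mol: on one molecule's way to the saddle point, translation and nearly all rotation stay as they were. Over 97 counted reactions of the class: a median of +0.8 kcal/mol, +0.4 kcal/mol to +1.4 kcal/mol for four in five; here it lies inside that range. Adding 0.8 kcal/mol to the electronic barrier of each of these reactions gave the one in free energy to within 0.6 kcal/mol in at least four cases in five: the margin to keep. Here: 7.3 kcal/mol by the sum, 7.2 kcal/mol by the calculation: 0.1 kcal/mol apart, inside the margin.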